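In `CC(=O)O[C:9]1=[CH:4][CH:3]=[CH:8][C@H:2]1[SiH3:7]>>CC(=O)O[C:9]1=[CH:2][C@H:8]([SiH3:7])[CH:3]=[CH:4]1`, the silyl group Si7 sits on the saturated ring carbon C2. The acetoxy group sits on C9, one ring neighbour of C2, while C8, the other ring neighbour, is the far end of the diene. Across the arrow, Si7-C8 forms and Si7-C2 breaks. C2-C9 and C3-C4 each rise to a double bond, and C8-C3 and C4-C9 each drop to a single bond. C9 is a diene terminus on the left and an internal diene carbon on the right.

As drawn, from left to right, this step is a [1,5]-sigmatropic shift of a silyl group around a cyclopentadiene ring.

One would expect silicon to bridge C2 and C8 in the saddle point, with the ring carbons sharing a delocalized electron system. The forecaster reasoned that silicon could accept partial hypervalent bonding there. The forecaster argued that the long, polarizable carbon-silicon bond should cost little to loosen. The ring should hold the two termini close, and that geometry should ease the shift. For the two ends of the step, the forecaster reasoned that the silyl group stays on a saturated ring carbon, so any difference should come from the position of C9 in the diene. An oxygen substituent at an internal diene position should be slightly better stabilized, and moving the silyl-bearing carbon away from the oxygen-bearing carbon should relieve a mild mismatch. The product was therefore expected to lie slightly below the reactant.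

Barriers are counted from the reactant at its lowest located minimum; unless something else is named they are given in electronic energy, in the gas phase, at ωB97M-V/def2-TZVP//B3LYP-D3(BJ)/def2-SVP. The calculation finds a barrier in electronic energy above the reactant at its lowest located minimum at ωB97M-V/def2-TZVP//B3LYP-D3(BJ)/def2-SVP in the gas phase that comes to 13.4 kcal/mol. The blind forecast of 16.0 kcal/mol for the barrier in electronic energy above the reactant at its lowest located minimum at ωB97M-V/def2-TZVP//B3LYP-D3(BJ)/def2-SVP in the gas phase lies 2.6 kcal/mol over the calculated value.

The level of theory is the next thing to vary. Keeping the structures of the saddle point and of the minima on both sides as B3LYP-D3(BJ)/def2-SVP gave them, the barrier in electronic energy above the reactant at its lowest located minimum in the gas phase is 15.0 kcal/mol at B3LYP-D3(BJ)/def2-SVP, 15.4 kcal/mol at B3LYP-D3(BJ)/6-31G(d), 12.5 kcal/mol at M06-2X/def2-TZVP, 12.5 kcal/mol at PBE0-D3(BJ)/def2-SVP and 13.4 kcal/mol at ωB97M-V/def2-TZVP. Taken one at a time, in electronic energy in the gas phase, the change from B3LYP-D3(BJ)/def2-SVP to B3LYP-D3(BJ)/6-31G(d)//B3LYP-D3(BJ)/def2-SVP moves the barrier, counted from the reactant at its lowest located minimum, by 0.4 kcal/mol, which counts as about the same. Next, in electronic energy in the gas phase, the change from B3LYP-D3(BJ)/def2-SVP to M06-2X/def2-TZVP//B3LYP-D3(BJ)/def2-SVP lowers the barrier, counted from the reactant at its lowest located minimum, by 2.5 kcal/mol. Likewise, in electronic energy in the gas phase, the change from B3LYP-D3(BJ)/def2-SVP to PBE0-D3(BJ)/def2-SVP//B3LYP-D3(BJ)/def2-SVP lowers the barrier, counted from the reactant at its lowest located minimum, by 2.5 kcal/mol.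

The step closes with a -1.3 kcal/mol reaction energy in electronic energy between the minima at the two ends of the path at ωB97M-V/def2-TZVP//B3LYP-D3(BJ)/def2-SVP in the gas phase. The geometry's own level gives a -1.3 kcal/mol reaction energy in electronic energy between the minima at the two ends of the path at B3LYP-D3(BJ)/def2-SVP in the gas phase. The calculation adds a -0.6 kcal/mol reaction energy in electronic energy between the separate, relaxed molecules of the two sides at ωB97M-V/def2-TZVP//B3LYP-D3(BJ)/def2-SVP in the gas phase. The blind forecast of -1.5 kcal/mol for the reaction energy in electronic energy between the separate, relaxed molecules of the two sides at ωB97M-V/def2-TZVP//B3LYP-D3(BJ)/def2-SVP in the gas phase lies 0.9 kcal/mol under the calculated value and counts as a hit.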